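`FC(F)(F)[C:3]#[N+:9][S-:5].CC(C)N(C)[C:1]#[N:4]`

Which bonds have to be made between C3, N4, S5 and C1, and which triple bonds give way to ring bonds, can be read from the reaction as drawn: `FC(F)(F)[C:3]#[N+:9][S-:5].CC(C)N(C)[C:1]#[N:4]>>CC(C)N(C)[c:1]1[s:5][n:9][c:3](C(F)(F)F)[n:4]1`. The step drawn here, read from left to right, is a 1,3-dipolar cycloaddition of a nitrile sulfide to a nitrile. The first reactant, `FC(F)(F)[C:3]#[N+:9][S-:5]`, is the nitrile sulfide: C3 carries a trifluoromethyl group and is triple-bonded to N9, which bears a formal positive charge, and N9 is bonded to S5, which bears a formal negative charge. The second reactant, `CC(C)N(C)[C:1]#[N:4]`, is the nitrile: C1 is triple-bonded to N4 and carries an amine nitrogen with one methyl and one isopropyl group. The product, `CC(C)N(C)[c:1]1[n:4][c:3](C(F)(F)F)[n:9][s:5]1`, is a single molecule without formal charges, built on a five-membered ring of two carbons, two nitrogens and one sulfur. The new bonds are C3-N4 and S5-C1, each joining an end of the nitrile sulfide to an atom of the nitrile. No atom pair of either reactant loses its bond outright: C3-N9 and N4-C1, drawn triple in the reactants, are ring bonds in the product. In the ring, S5, N9 and N4 carry no substituent. By reaction energy is meant the difference between the separate, relaxed molecules of the two sides; only the level of the energy changes: the geometries are those of B3LYP-D3(BJ)/def2-SVP; electronic energies in the gas phase are used throughout. For this step the calculation gives a reaction energy of -69.1 kcal/mol at B3LYP-D3(BJ)/def2-SVP and of -65.6 kcal/mol at B3LYP-D3(BJ)/def2-TZVP: the reaction energy shifts by +3.5 kcal/mol. For this class (61 counted steps), the shift has its median at +3.3 kcal/mol; +2.6 kcal/mol to +4.0 kcal/mol holds eight of ten; this step, one of those counted, lies inside that span. As to a further step of the class, add 3.3 kcal/mol to its reaction energy at B3LYP-D3(BJ)/def2-SVP to estimate the one at B3LYP-D3(BJ)/def2-TZVP; the margin is 0.7 kcal/mol, that span's farthest reach from its median; that margin is on the change of level alone. Applied to this step, the rule turns -69.1 kcal/mol into -65.8 kcal/mol (plus 3.3 kcal/mol), against -65.6 kcal/mol at B3LYP-D3(BJ)/def2-TZVP, 0.2 kcal/mol away, inside the margin.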